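`[H]/[N:4]=[CH:3]/C[C:8](C)([C:7]#C)[OH:6]>>C#[C:7][CH:3](C[C:8](C)=[O:6])[NH2:4]` Which has come furthest at the transition state: the bond between the hydroxyl oxygen and its hydrogen, or one of the other bonds that form or break?

The reactant `[H]/[N:4]=[CH:3]/C[C:8](C)([C:7]#C)[OH:6]` is a tertiary alcohol whose carbinol carbon bears a methyl group, an ethynyl group and a methylene that leads to an aldimine. The product `C#[C:7][CH:3](C[C:8](C)=[O:6])[NH2:4]` is a methyl ketone with a primary amine on a carbon that now holds the ethynyl group. C3-C7 and N4-H6 form; C8-C7 and O6-H6 break.

Bond by bond, the Wiberg order (IAO basis, at B3LYP-D3(BJ)/def2-SVP) at the reactant end of the path, then at the transition state, then at the product end: C3-C7 0.00, 0.24, 1.02; N4-H6 0.09, 0.74, 0.89; C8-C7 1.00, 0.47, 0.00; O6-H6 0.78, 0.15, 0.03; C8-O6 0.97, 1.49, 1.86; C3-N4 1.97, 1.54, 1.02. O6-H6 is the hydroxyl bond of the alcohol and C3-C7 joins the imine carbon to the inner alkyne carbon; among the bonds that form or break the one furthest along at the transition state is O6-H6, which breaks, at 84% of its change in bond order; the one least far along is C3-C7, which forms, at 23%.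

Again reactant end, transition state, product end of the path: the named atoms' IAO charges, at B3LYP-D3(BJ)/def2-SVP, in e: C7 -0.05, -0.27, -0.06; C8 0.24, 0.36, 0.39; O6 -0.55, -0.53, -0.40; H6 0.33, 0.29, 0.25; N4 -0.41, -0.37, -0.55; C3 0.07, 0.14, 0.01. C7 is the alkyne carbon that is attached to the carbinol carbon in the reactant and to the amine-bearing carbon in the product; at the transition state C7 is more negative than at the reactant end of the path, by 0.22 e, and than at the product end, by 0.21 e. C8 is the carbinol carbon, flanked by the methyl group, the methylene and O6, and it becomes the carbonyl carbon of the ketone; among the named atoms C8 has become more positive by 0.12 e on the way to the transition state, more than any other. Taken together, the named atoms bear more charge, whatever its sign, at the transition state than at either end of the path. Added up over the changing bonds that end at one atom, the Wiberg orders at the reactant end of the path, at the transition state and at the product end come to: C7 (C3-C7 and C8-C7): 1.00, 0.71, 1.02, lowest at the transition state; C8 (C8-C7 and C8-O6): 1.97, 1.96, 1.86, at the transition state neither lowest nor highest by as much as 0.10. Where a labelled atom with two or more changing bonds is more negative at the transition state than at either end of the path, the sum of these bonds' orders is lowest at the transition state, by 0.10 or more against both ends, in 95 of every 100 such atoms in the steps computed for this set as this one was, neither lowest nor highest by that much in 5, and highest in 0; C7 belongs to the 95 with the lowest sum at the transition state.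

The reacting atoms form a ring of six atoms at the transition state, and for the passage of the ethynyl group and the hydroxyl hydrogen across it the calculation gives a barrier of 51.1 kcal/mol in electronic energy above the minimum at the reactant end of the path at ωB97M-V/def2-TZVP//B3LYP-D3(BJ)/def2-SVP in the gas phase.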